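`CC(C)(C)[C@H:6]([CH3:5])[N+:7](C)(C)[O-:2]`

C6 carries a tert-butyl group and one hydrogen and is bonded to N7, while the neighbouring C5 is a methyl carbon that holds H5. N7 bears two methyl groups and a formal positive charge, and its oxygen O2 bears a formal negative charge, as drawn in the amine oxide `[CH3:5][C@@H:6](C(C)(C)C)[N+:7](C)(C)[O-:2]`. In this step the H5-O2 bond forms, H5-C5 and C6-N7 break, and C5-C6 rises to a double bond. The products are the alkene `C=CC(C)(C)C` and the hydroxylamine `CN(C)O`.

From these structures the forecaster pictured one cyclic transfer, and it reasoned that O2 should act as a strong internal base. The positive charge on N7 was expected to pull electron density from C6 and to weaken C6-N7. The forecaster expected a cyclic path of this kind to cost less than a four-centred elimination. The forecaster reasoned that the charge separation between N7 and O2 would be lost and that a strong new bond from O2 to H5 would form. The forecaster concluded that the step should release energy.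

How high does the saddle point stand, and where does the step end? For what follows, the level is ωB97M-V/def2-TZVP//B3LYP-D3(BJ)/def2-SVP in the gas phase and the energies are given in electronic energy, unless something else is named; a barrier is counted from the reactant at its lowest located minimum. The climb from the amine oxide to the saddle point comes out as a 25.8 kcal/mol barrier in electronic energy above the reactant at its lowest located minimum at ωB97M-V/def2-TZVP//B3LYP-D3(BJ)/def2-SVP in the gas phase. The blind forecast of 27.0 kcal/mol for the barrier in electronic energy above the reactant at its lowest located minimum at ωB97M-V/def2-TZVP//B3LYP-D3(BJ)/def2-SVP in the gas phase came out 1.2 kcal/mol too high, which counts as a hit. The calculation places the two sides of the step apart by a reaction energy in electronic energy between the separate, relaxed molecules of the two sides at ωB97M-V/def2-TZVP//B3LYP-D3(BJ)/def2-SVP in the gas phase that comes to 0.7 kcal/mol. The blind forecast of -13.0 kcal/mol for the reaction energy in electronic energy between the separate, relaxed molecules of the two sides at ωB97M-V/def2-TZVP//B3LYP-D3(BJ)/def2-SVP in the gas phase came out 13.7 kcal/mol too low.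

One saddle point carries several barriers, each correct for what it counts. The walk starts from the bare electronic energy and adds one term at a time. The first stop is a 21.3 kcal/mol barrier in electronic energy with zero-point energy above the reactant at its lowest located minimum at ωB97M-V/def2-TZVP//B3LYP-D3(BJ)/def2-SVP in the gas phase. The second is a 21.6 kcal/mol barrier in enthalpy above the reactant at its lowest located minimum at ωB97M-V/def2-TZVP//B3LYP-D3(BJ)/def2-SVP in the gas phase. The third is a 20.3 kcal/mol barrier in free energy (harmonic, 1 atm) above the reactant at its lowest located minimum at ωB97M-V/def2-TZVP//B3LYP-D3(BJ)/def2-SVP in the gas phase. Another treatment of the vibrations gives a 20.6 kcal/mol barrier in free energy (low modes after Grimme, 1 atm) above the reactant at its lowest located minimum at ωB97M-V/def2-TZVP//B3LYP-D3(BJ)/def2-SVP in the gas phase. The standard state of a free energy names the reference pressure or concentration to which every dissolved species is referred. With that reference changed, the two values stand as a 20.3 kcal/mol barrier in free energy (harmonic, 1 M) above the reactant at its lowest located minimum at ωB97M-V/def2-TZVP//B3LYP-D3(BJ)/def2-SVP in the gas phase and a 20.6 kcal/mol barrier in free energy (low modes after Grimme, 1 M) above the reactant at its lowest located minimum at ωB97M-V/def2-TZVP//B3LYP-D3(BJ)/def2-SVP in the gas phase.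

Next the geometries stay fixed and only the electronic method varies. The barrier in electronic energy above the reactant at its lowest located minimum in the gas phase, always with the saddle point and the minima on both sides as optimised at B3LYP-D3(BJ)/def2-SVP, comes to 16.6 kcal/mol at B3LYP-D3(BJ)/def2-SVP, 27.8 kcal/mol at M06-2X/6-31G(d), 23.8 kcal/mol at ωB97X-D/6-311+G(d,p), 21.7 kcal/mol at ωB97X-D/def2-SVP and 25.8 kcal/mol at ωB97M-V/def2-TZVP. Against the geometry's own level, going from B3LYP-D3(BJ)/def2-SVP to M06-2X/6-31G(d)//B3LYP-D3(BJ)/def2-SVP, in electronic energy in the gas phase, raises the barrier, counted from the reactant at its lowest located minimum, by 11.2 kcal/mol. In the same comparison, going from B3LYP-D3(BJ)/def2-SVP to ωB97X-D/6-311+G(d,p)//B3LYP-D3(BJ)/def2-SVP, in electronic energy in the gas phase, raises the barrier, counted from the reactant at its lowest located minimum, by 7.1 kcal/mol, and going from B3LYP-D3(BJ)/def2-SVP to ωB97X-D/def2-SVP//B3LYP-D3(BJ)/def2-SVP, in electronic energy in the gas phase, raises the barrier, counted from the reactant at its lowest located minimum, by 5.1 kcal/mol.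

Continuum solvent models close the comparison. Going from the gas phase to a conductor-like polarizable continuum model of acetonitrile at B3LYP-D3(BJ)/def2-SVP, in electronic energy, raises the barrier, counted from the reactant at its lowest located minimum, by 3.9 kcal/mol, and going from the gas phase to the SMD (solvation model based on density) continuum model of acetonitrile at B3LYP-D3(BJ)/def2-SVP, in electronic energy, raises the barrier, counted from the reactant at its lowest located minimum, by 3.0 kcal/mol. Going from the gas phase to a conductor-like polarizable continuum model of toluene at B3LYP-D3(BJ)/def2-SVP, in electronic energy, raises the barrier, counted from the reactant at its lowest located minimum, by 2.0 kcal/mol.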